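The bonds to be broken in `C[C:9]1(C)[CH2:5][N:4](c2ccc([N+](=O)[O-])cc2)[C:3]1=O>>C[C:9](C)=[CH2:5].O=[N+]([O-])c1ccc([N:4]=[C:3]=O)cc1` are C9-C3 and C5-N4, two opposite edges of a four-membered ring. The step drawn here, read from left to right, is a [2+2] cycloreversion of a beta-lactam to an alkene and an isocyanate. The reactant `C[C:9]1(C)[CH2:5][N:4](c2ccc([N+](=O)[O-])cc2)[C:3]1=O` is a beta-lactam whose ring runs from N4 to C3, on to C9, on to C5 and back to N4. C3 is the carbonyl carbon, double-bonded to its oxygen and joined in the ring to N4 and C9. C9 is a quaternary carbon: it carries two methyl groups and is joined to C3 and C5. C5 is a methylene carbon lying between C9 and N4. N4 is the amide nitrogen; it bears no hydrogen and carries a para-nitrophenyl group. Breaking C9-C3 and C5-N4 divides the ring into two fragments, one holding C9 and C5, the other holding N4 and C3. The fragment holding C9 and C5 is the alkene `[CH2:5]=[C:9](C)C`: C9-C5 rises to a double bond, C9 is now a trigonal carbon bearing two methyl groups, and C5 is a terminal methylene. The fragment holding N4 and C3 is the isocyanate `O=[C:3]=[N:4]c1ccc([N+](=O)[O-])cc1`: N4-C3 rises to a double bond, C3 now has two neighbours, N4 and oxygen, with a double bond to each, and N4 bears the aryl group and C3.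
Counted from the reactant at its lowest located minimum: electronic energies, gas phase, geometries from B3LYP-D3(BJ)/def2-SVP throughout. The barrier of this step: 56.8 kcal/mol at B3LYP-D3(BJ)/def2-SVP; 52.4 kcal/mol at B3LYP-D3(BJ)/def2-TZVP; the move, -4.4 kcal/mol. In its class the 46 steps computed alike have a median move of -4.9 kcal/mol; eight of ten of those steps lie between -5.3 kcal/mol and -4.2 kcal/mol: this step lies inside that span. On a next step computed alike the B3LYP-D3(BJ)/def2-SVP barrier and the class's median together estimate the barrier that B3LYP-D3(BJ)/def2-TZVP would give, allowance 0.7 kcal/mol: for eight of ten or more of the counted steps the allowance was enough. The bare distance between this step's two barriers is 4.4 kcal/mol; the median puts the sum at 51.9 kcal/mol, a distance of 0.5 kcal/mol: within the allowance. This step is not among the 46 steps counted.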